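The bonds to be made and those to be reduced in order carry their atom labels in `[CH:3]#[N+:2][NH-:5].C/[CH:6]=[CH:7]/[N+](=O)[O-]>>C[C@H:6]1[CH:3]=[N:2][NH:5][C@@H:7]1[N+](=O)[O-]`. The step drawn here, read from left to right, is a 1,3-dipolar cycloaddition of a nitrile imine to an alkene. Two bonds form, C3-C6 and N5-C7, and none of the drawn bonds breaks outright. One partner is the nitrile imine `[CH:3]#[N+:2][NH-:5]`, a chain of three heavy atoms: C3 carries one hydrogen and a triple bond to N2, N2 carries the formal positive charge, and N5 carries one hydrogen and the formal negative charge. Beyond those two hydrogens the chain has no substituent. The other partner is the alkene `C/[CH:6]=[CH:7]/[N+](=O)[O-]`, whose double bond joins C6 and C7. C6 bears a methyl group and one hydrogen, C7 bears a nitro group and one hydrogen, and the two groups lie trans across that double bond. The new bonds pair the ends of the partners in one way: the carbon end C3 joins the methyl-bearing C6, and the nitrogen end N5 joins the nitro-bearing C7. C3-N2 is drawn as a triple bond in the nitrile imine and as a double bond in the product; C6-C7 drops to a single bond; N2-N5 is drawn single on both sides. At the saddle point the reacting atoms form a ring of five atoms. The product `C[C@H:6]1[CH:3]=[N:2][NH:5][C@@H:7]1[N+](=O)[O-]` holds a five-membered ring of C3, N2, N5, C7 and C6, in which the formal charges of N2 and N5 are gone, while the nitro group keeps its own. C3 now bears its hydrogen and the double bond to N2, and C6 and C7 are stereocentres as drawn. Geometries from B3LYP-D3(BJ)/def2-SVP; on them electronic energies in the gas phase, barriers from the complex of the two partners. Counted from the separated molecules this step's barrier at B3LYP/def2-SVP is 7.3 kcal/mol: the two first bind to a complex 4.5 kcal/mol below them, and it is from that complex that the climb to the saddle point starts; so the barriers here count from it. One caution: in a basis of this size each partner borrows the other's basis functions once the two are close, which lowers the complex and the transition state by a few kcal/mol against the separated molecules (basis-set superposition). At B3LYP/def2-SVP this step's barrier is 11.8 kcal/mol, at B3LYP-D3(BJ)/def2-SVP 8.9 kcal/mol: a move by -2.9 kcal/mol. Of its class 285 steps are computed alike: for them that move has a median of -2.2 kcal/mol, and eight of ten lie between -3.2 kcal/mol and -1.2 kcal/mol: this step lies inside that span. In eight of ten or more of these steps the class's median, added to the barrier at B3LYP/def2-SVP, gave the barrier at B3LYP-D3(BJ)/def2-SVP to within 1.0 kcal/mol: on a next step of the class computed alike allow for that much. For this step too the sum came within the allowance: 9.6 kcal/mol, 0.7 kcal/mol from its barrier at B3LYP-D3(BJ)/def2-SVP; with nothing added the two barriers lie 2.9 kcal/mol apart; this step is one of the 285 steps counted.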